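Read the groups off the drawing `C[CH-:4][NH+:7]=[CH2:1].C[CH2:6]O>>C[CH:4]([NH:7][CH3:1])[CH:6](C)O`: C4 carries a methyl group, one hydrogen and a formal negative charge, and it is bonded to N7, which carries a hydrogen and a formal positive charge and is double-bonded to the methylene end C1. On the other partner, C6 carries a methyl group, a hydroxyl group and two hydrogens, one of them H6. The steps of one class all share one pattern of changing bonds between the same elements; in this step a carbon-carbon bond forms, a carbon-hydrogen bond forms, a carbon-hydrogen bond breaks and a carbon-nitrogen double bond becomes a single bond; the members are steps that start from two molecules, taken from a public data set and computed anew. For the class it counts which bonds change and which of them share an atom, nothing else in the molecules; no member has more than 10 non-hydrogen atoms. The molecule `[CH2:1]=[NH+:7][CH-:4]C` is a chain of C4, N7 and C1 with no net charge, and its partner `C[CH2:6]O` is ethanol. The two ends of the chain are the atoms that take up new bonds. C6-H6 breaks, C6-C4 forms as the new carbon-carbon bond, and C1-H6 forms as a new carbon-hydrogen bond. C1-N7 drops to a single bond. At the saddle point the reacting atoms C4, N7, C1, H6 and C6 form a ring of five atoms. The product `[CH3:1][NH:7][CH:4](C)[CH:6](C)O` is an uncharged secondary amine and an alcohol: C1 is now a methyl group on N7, and C4 and C6 are joined, each bearing a methyl group and one hydrogen. On geometries from B3LYP-D3(BJ)/def2-SVP throughout: electronic energies in the gas phase, with barriers from the separated molecules. This step's barrier reads 34.6 kcal/mol at M06-2X/def2-TZVP and 33.4 kcal/mol at ωB97M-V/def2-TZVP, a move by -1.2 kcal/mol. That move has a median of -1.2 kcal/mol in its class (78 steps computed alike) and runs from -1.8 kcal/mol to -0.5 kcal/mol in eight of ten: this step lies inside that span. For a next step computed alike expect the barrier at ωB97M-V/def2-TZVP within 0.7 kcal/mol of its barrier at M06-2X/def2-TZVP plus the class's median: it held in eight of ten or more of these steps. With nothing added this step's barriers at M06-2X/def2-TZVP and at ωB97M-V/def2-TZVP lie 1.2 kcal/mol apart; once the median is added the distance is 0.0 kcal/mol (the sum: 33.4 kcal/mol): within the allowance. The 78 steps counted include this step.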